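Which bonds have to be made and broken, and between which labelled atoms, in the reaction drawn as `CC(=O)c1ccc([C:5](=[CH2:8])[N-:6][N+:3]#[C:7]C)cc1>>CC(=O)c1ccc([C:5]2=[N:6][N:3]=[C:7](C)[CH2:8]2)cc1`?

As drawn, from left to right, this step is a 1,5-electrocyclisation of an N-vinyl nitrile imine.

One bond is new on the product side: C7-C8 forms and closes the ring. No bond is gone outright as drawn, and the drawn changes beyond C7-C8 are changes of order. The reactant is one open-chain molecule with two formal charges that cancel, minus on N6 and plus on N3. At one end of the chain stands the methylene carbon C8, doubly bonded to C5; toward the other end stands C7, triply bonded to N3 and carrying a methyl group. C5 carries a benzene ring, and that ring has an acetyl group in the para position. The product is one molecule with no formal charge on any atom, and it holds a five-membered ring of three carbons and two adjacent nitrogens. C5-C8 drops to a single bond. N6-C5 rises to a double bond. The triple bond C7-N3 stands as a double bond on the product side. C8 now has single bonds to C5 and C7, and it is the one ring atom outside any double bond.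

In this class one molecule becomes another; the geometries, the harmonic frequencies and the energies all come from one level, B3LYP-D3(BJ)/def2-SVP in the gas phase; each reaction energy is the difference between the reactant and the product, each at its lowest located minimum: what the product side has, less what the reactant side has. This step has an electronic reaction energy of -41.2 kcal/mol; with zero-point energy it stands at -39.6 kcal/mol: a correction of +1.6 kcal/mol. Every vibration keeps some energy even at absolute zero, its zero-point energy; the number of molecules stays the same, so no free motion is traded for vibration: the correction comes from vibrations that have grown stiffer or softer. Taking every class together, over 14,077 computed steps in which one molecule becomes another, none larger than 26 non-hydrogen atoms, 0.0 kcal/mol is the median correction, and from -0.9 kcal/mol to +1.8 kcal/mol lie four in five; so a step of no known class is estimated by its electronic reaction energy unchanged, with 1.8 kcal/mol as the margin. In this one class 133 steps are counted: median correction +1.5 kcal/mol, four fifths of them between +1.2 kcal/mol and +1.7 kcal/mol; the step told here stands inside that range. The class's rule gives a further step's reaction energy with zero-point energy as its electronic reaction energy plus 1.5 kcal/mol, give or take 0.3 kcal/mol, as far as that range reaches from the median; the margins told here describe the correction's spread, not the reaction energy's accuracy. This step by the coarser rule: -41.2 kcal/mol unchanged, against -39.6 kcal/mol from the calculation, a gap of 1.6 kcal/mol, inside that rule's margin of 1.8 kcal/mol. By the class's median, -41.2 kcal/mol plus 1.5 kcal/mol, the estimate for this step is -39.7 kcal/mol: a gap of 0.1 kcal/mol to the computed -39.6 kcal/mol, inside the class's margin of 0.3 kcal/mol; on this step the class's rule is the closer of the two. This step's electronic reaction energy is better taken from ωB97M-V/def2-TZVP, which on the same geometries gives -51.7 kcal/mol.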